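The forecaster could see the structures, the bonds that change, the level of theory and the medium, and no number of the calculation. The drawing was this: `COC[N:4]=[N+:1]=[N-:9].COC(=O)O[CH:2]=[C:8](C)C>>COC[N:4]1[N:1]=[N:9][C@H:2](OC(=O)OC)[C:8]1(C)C`. The step drawn here, read from left to right, is a 1,3-dipolar cycloaddition of an azide to an alkene. Partner A is `COC[N:4]=[N+:1]=[N-:9]`, which bears N1, N4 and N9, and partner B is `COC(=O)O[CH:2]=[C:8](C)C`, which bears C2 and C8.

Reading the drawing as any bench chemist does, N4 carries the methoxymethyl group and N9 is the open end of the azide. C2 holds one hydrogen and the carbonate oxygen, and C8 holds two methyl groups. N4-C8 and N9-C2 form, and C8-C2 and N1-N4 each drop to a single bond. The product has a five-membered ring with three nitrogens in a row.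

The forecaster reasoned that the carbonate oxygen on C2 should donate into the double bond. It reasoned that the two methyl groups on C8 should add to that. The forecaster judged that the methoxymethyl group on N4 would leave the azide an ordinary dipole. The forecaster concluded that this pairing should fix one figure for the barrier above the complex.

The forecaster reasoned that N9 should be the most reactive end of the dipole. It reasoned that C2 should be easy to reach, carrying one hydrogen beside the carbonate oxygen. The forecaster concluded that N9-C2 should be the shorter bond at the transition state. It expected N4-C8 to stay noticeably longer, with N4 substituted and two methyl groups on C8. The forecaster pictured a saddle point lying central on the path, resembling neither end.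

Now to the calculation, and to the two new bonds, which are what I would look at on any drawing of this kind of step. The optimised structure has N9-C2 measuring 2.12 Å at the transition state. The forecast of 2.15 Å for N9-C2 is 0.03 Å longer than the calculated value and counts as a hit. At the other end of the azide stands N4-C8 measuring 2.18 Å. The forecast of 2.45 Å for N4-C8 is 0.27 Å longer than the calculated value. For scale, the finished ring has N9-C2 measuring 1.47 Å at the product end of the path and N4-C8 measuring 1.48 Å.

Lengths alone leave open the matter of bond order. The bond orders are of Wiberg's kind, in the IAO basis and the charges are IAO charges, at B3LYP-D3(BJ)/def2-SVP. How far have the bonds come by the saddle point? The new ones show N9-C2 with a bond order of 0.37 at the transition state and N4-C8 with a bond order of 0.30. The bonds the partners brought along show C8-C2 with a bond order of 1.46 and N1-N9 with a bond order of 2.06. Put as progress, N9-C2 has made 37% of its change in bond order, and N4-C8 has made 31% of its change in bond order. On average the two forming bonds stand at 34% of their change in bond order, with a synchronicity of 0.92 at the transition state. The path runs in one stage. The blind forecast that the transition state would be central does not hold: the saddle point is early.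

Next come the orbitals of the two molecules on their own. The azide brings the HOMO of partner A at -7.3 eV at B3LYP-D3(BJ)/def2-SVP and the LUMO of partner A at -0.8 eV at B3LYP-D3(BJ)/def2-SVP. The alkene brings the HOMO of partner B at -6.7 eV at B3LYP-D3(BJ)/def2-SVP and the LUMO of partner B at 0.4 eV at B3LYP-D3(BJ)/def2-SVP. The gap from the HOMO of partner A to the LUMO of partner B at B3LYP-D3(BJ)/def2-SVP, 7.7 eV, is larger than the gap from the HOMO of partner B to the LUMO of partner A at B3LYP-D3(BJ)/def2-SVP, 5.8 eV. As for charge, partner B has given up 0.08 e of charge at the transition state, and partner A has taken up 0.08 e of charge at the transition state.

What remains is the bill for getting there. Energies are given in electronic energy at ωB97M-V/def2-TZVP//B3LYP-D3(BJ)/def2-SVP in the gas phase and a barrier is counted from the complex of the two partners, unless something else is named. One item on that bill is 22.4 kcal/mol of electronic energy to distort partner A into its transition-state shape at B3LYP-D3(BJ)/def2-SVP in the gas phase. The other is 15.5 kcal/mol of electronic energy to distort partner B into its transition-state shape at B3LYP-D3(BJ)/def2-SVP in the gas phase. Against these stands an electronic interaction energy of -20.7 kcal/mol between the two distorted partners at the transition state at B3LYP-D3(BJ)/def2-SVP in the gas phase. The 22.4 kcal/mol of electronic energy to distort partner A, the 15.5 kcal/mol of electronic energy to distort partner B and the electronic interaction energy of -20.7 kcal/mol between them add up to the barrier of 17.2 kcal/mol in electronic energy above the separated molecules at B3LYP-D3(BJ)/def2-SVP in the gas phase. Across the whole step the calculation has a -24.8 kcal/mol reaction energy between the minima at the two ends of the path, in electronic energy at ωB97M-V/def2-TZVP//B3LYP-D3(BJ)/def2-SVP in the gas phase. The height of the pass itself comes out as a barrier of 28.1 kcal/mol above the complex of the two partners, in electronic energy at ωB97M-V/def2-TZVP//B3LYP-D3(BJ)/def2-SVP in the gas phase. The blind forecast of 22.0 kcal/mol for the barrier in electronic energy above the complex of the two partners at ωB97M-V/def2-TZVP//B3LYP-D3(BJ)/def2-SVP in the gas phase lies 6.1 kcal/mol under the calculated value.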